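Bonds to make and break, read off the labels in `OC[C@H]1O[C@@H](c2n[nH]c3c([S@:4]([CH2:9][CH:6]=[CH2:5])=[O:8])ncnc23)[C@@H](O)[C@@H]1O>>[nH]1c2c(ncnc2c(n1)[C@@H]1O[C@@H]([C@H]([C@@H]1O)O)CO)[S:4][O:8][CH2:5][CH:6]=[CH2:9]`: C5-O8 forms and C9-S4 breaks. In the reactant S4 carries O8 and the methylene carbon C9; C9 is joined to C6, and C6 is double-bonded to the terminal methylene carbon C5. In the product S4 carries O8, O8 carries C5, and C6 is double-bonded to C9. So S4-O8 becomes single, C5-C6 becomes a single bond, and C6-C9 becomes a double bond. This is a [2,3]-sigmatropic shift of an allyl sulfoxide.

S4 is drawn as a stereocentre in the reactant and has no stereo mark in the product. It sits on a fused ring system. That system is a six-membered ring with two nitrogens fused to a five-membered ring with two nitrogens, and the five-membered ring bears an oxygen-containing five-membered ring with three hydroxyl groups between its ring and side chain.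

Open questions: how far apart are C5 and O8 in the transition state, and C9 and S4? What bond orders do these links carry there? How high is the barrier, and how do the two sides compare in energy?

The reactant has a C9-S4 separation of 1.83 Å at the reactant end. The saddle point shows C5-O8 measuring 2.04 Å and C9-S4 at 2.39 Å in the transition state. The product has a C5-O8 length of 1.45 Å at the product end of the path.

Next the bonding: Wiberg bond orders were computed with GFN2-xTB. The two bonds in question come out as C5-O8 with a bond order of 0.31 in the transition structure and C9-S4 with a bond order of 0.38. The sulfur-oxygen link and the allyl carbons show S4-O8 with a bond order of 1.58, C6-C9 with a bond order of 1.47 and C5-C6 with a bond order of 1.47.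

Now the energy: numbers mean gas-phase electronic energy, measured from the minimum on the reactant side, where nothing else is named. The energies and geometries were computed with the neural network potential OrbMol v2. How high is the step? The calculation finds a barrier of 24.1 kcal/mol. And how do the two sides compare? They lie apart by a reaction energy of -0.4 kcal/mol from the first minimum to the last. The path was traced from a single starting conformer. The potential stands in for ωB97M-V/def2-TZVPD. One shift fitted to DFT on like steps lowered the energy of the saddle point by three tenths of a kcal/mol. The gas-phase reaction energy does not settle the direction: in solution an allylic sulfoxide is usually more stable than its sulfenate, though less so with an electron-poor ring on sulfur.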